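Look at `Fc1ccc([C:1]#[N+:9][O-:5])cc1.C/[CH:6]=[CH:2]/C=O>>C[C@H:6]1[O:5][N:9]=[C:1](c2ccc(F)cc2)[C@@H:2]1C=O` and name what has to be made: two new bonds, C1-C2 and O5-C6. And what has to be broken? Nothing outright: every bond drawn on the left still joins the same two atoms on the right. C1-N9 is a triple bond on the left and drops to a double bond on the right. C2-C6 is a double bond on the left and drops to a single bond on the right. O5-N9 is a single line on both sides, so the drawing alone gives you no change to name there.

Now take the partners one at a time. The nitrile oxide `[O-:5][N+:9]#[C:1]c1ccc(F)cc1` has the fluorophenyl ring on C1, and N9 stands between C1 and O5, with a formal plus on N9 and a formal minus on O5. The other partner, `C/[CH:6]=[CH:2]/C=O`, has the methyl group on C6 and the aldehyde group on C2. How many atoms does each partner bring? The nitrile oxide brings three, C1, N9 and O5, and the alkene brings two, C2 and C6.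

Which end meets which? C1 meets C2, the carbon with the aldehyde group, and O5 meets C6, the carbon with the methyl group. Walk round the new connections from C1 to C2, on to C6, O5 and N9, and back to C1, and you see that a five-membered ring closes in `C[C@H:6]1[O:5][N:9]=[C:1](c2ccc(F)cc2)[C@@H:2]1C=O`. That product carries no formal charges, and N9 has taken no new partner. The carbon-oxygen double bond of the aldehyde group is drawn the same on both sides.

What does the transition state look like? It has the aldehyde carbonyl group s-trans to the reacting C2-C6 double bond, and at it the reacting atoms form a ring of five atoms. So how high is that saddle point?

Each number in a solvent rests on single points at the gas-phase geometries, in electronic energy at B3LYP-D3(BJ)/def2-SVP, and is set against the gas phase; the barrier is counted from the complex of the two partners; up to 0.5 kcal/mol counts as about the same. For this step the calculation finds a barrier of 15.4 kcal/mol in the gas phase. The conductor-like model raises the barrier by 0.4 kcal/mol in acetonitrile and raises it by 0.2 kcal/mol in toluene: both count as about the same as in the gas phase. SMD raises the barrier by 0.4 kcal/mol in acetonitrile and raises it by 0.6 kcal/mol in toluene: the first counts as about the same as in the gas phase. The conductor-like model and SMD lie within 0.5 kcal/mol of each other in the barrier, for each solvent. By charge is meant the IAO charge. The labelled atoms are C1, N9 and O5 of the nitrile oxide and C2 and C6 of the alkene, and at them C1-C2 and O5-C6 form, C1-N9 drops to a double bond and C2-C6 drops to a single bond. Signs aside, the labelled atoms bear 0.12 e less charge at the transition state than at the reactant end of the path. In every 100 steps computed alike whose labelled atoms bear over 0.10 e less charge, signs aside, at the transition state, acetonitrile in the conductor-like model lowers the barrier in 31, raises it in 33 and leaves it about the same in 36: this step belongs to the 36 with about the same barrier; in SMD acetonitrile leaves this step's barrier about the same.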